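The bonds that have to be made and broken, named by their atom labels, can be read from the drawn reaction: `C[C:9](C)=[N:2][CH:5]=[C:3](N)N>>C[C:9]1(C)[N:2]=[CH:5][C:3]1(N)N`. A class here gathers steps in which the same bonds change; in this step a carbon-carbon bond forms, a carbon-nitrogen single bond becomes a double bond, a carbon-carbon double bond becomes a single bond and a carbon-nitrogen double bond becomes a single bond; its fellow members are steps that start from one molecule, from a public data set, recomputed here. The class takes in which changing bonds share an atom and leaves out all else in a structure; in size the members go up to 10 non-hydrogen atoms.

C3-C9 is the one bond to be made, and no bond has to be broken outright; the other three changes are changes of bond order along the chain. The reactant is an open chain of four heavy atoms, C9, N2, C5 and C3, with a double bond at each end and a single bond in the middle. The molecule is neutral, with no formal charge on any atom. C9 carries two methyl groups and is double-bonded to N2. N2 carries no hydrogen and is joined by a single bond to C5. C5 carries one hydrogen and is double-bonded to C3. C3 carries two amino groups, each a primary amine nitrogen with two hydrogens as drawn. The new bond joins the two ends of the chain: C3-C9 forms, C3-C5 drops to a single bond, C9-N2 drops to a single bond and C5-N2 rises to a double bond. The product is a four-membered ring with one nitrogen in it, and its double bond lies between C5 and N2. C9 and C3 are now neighbouring saturated ring carbons, C9 bearing two methyl groups and C3 bearing two amino groups.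

Gas phase, electronic energies, barriers from the minimum at the reactant end of the path; the geometries come from B3LYP-D3(BJ)/def2-SVP. The barrier of this step: 46.7 kcal/mol at M06-2X/def2-TZVP; 44.4 kcal/mol at ωB97M-V/def2-TZVP; the move, -2.3 kcal/mol. That move has a median of -2.1 kcal/mol in its class (289 steps computed alike) and runs from -2.8 kcal/mol to -1.5 kcal/mol in eight of ten: this step lies inside that span. The barrier at ωB97M-V/def2-TZVP of a next step computed alike is estimated by its barrier at M06-2X/def2-TZVP with the class's median added, give or take 0.7 kcal/mol: of the steps counted, eight of ten or more bear that out. This step's own two misses: 2.3 kcal/mol with nothing added, 0.2 kcal/mol with the median added (44.6 kcal/mol against 44.4 kcal/mol); the second is within the allowance. This step is one of the 289 steps counted.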